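Bonds to be made and broken carry their atom labels in the reaction as drawn: `C=CC[N+:3](=[CH2:5])[O-:6].C/[CH:1]=[CH:7]/C(F)(F)F>>C=CC[N:3]1[CH2:5][C@@H:7](C(F)(F)F)[C@H:1](C)[O:6]1`. As drawn, from left to right, this step is a 1,3-dipolar cycloaddition of a nitrone to an alkene. On the left stand two molecules. The nitrone `C=CC[N+:3](=[CH2:5])[O-:6]` carries a formal positive charge on N3 and a formal negative charge on O6; N3 is double-bonded to C5, a methylene end, and also bears an allyl group. The alkene `C/[CH:1]=[CH:7]/C(F)(F)F` has its double bond between C1 and C7, with a methyl group on C1 and a trifluoromethyl group on C7, the two groups drawn trans across that bond. On the right stands one molecule, `C=CC[N:3]1[CH2:5][C@@H:7](C(F)(F)F)[C@H:1](C)[O:6]1`, with a ring of five atoms in the sequence N3, C5, C7, C1, O6. New on the product side are two bonds, C5-C7 and O6-C1, which link the carbon and the oxygen of the nitrone to the two alkene carbons. C5-N3 drops to a single bond, and C7-C1 drops to a single bond. Neither formal charge remains in the product, where N3 and O6 are both drawn neutral. C7 and C1 are stereocentres in the product, each drawn with a defined configuration. Each reaction energy is the difference between the separate, relaxed molecules of the two sides: what the product side has, less what the reactant side has; the geometries, the harmonic frequencies and the energies all come from one level, B3LYP-D3(BJ)/def2-SVP in the gas phase; the class is one in which two molecules become one; 298.15 K, every species an ideal gas at 1 atm. The correction of this step is +18.4 kcal/mol: its reaction energy is -33.5 kcal/mol in electronic energy and -15.1 kcal/mol in free energy. Two molecules end as one, so free motion has turned into vibration: the entropy term alone comes to +15.1 kcal/mol; the rest of the correction, +3.3 kcal/mol, is zero-point energy and thermal enthalpy. Class aside, over 22,021 computed steps in which two molecules become one, none larger than 28 non-hydrogen atoms, around a median of +18.1 kcal/mol, four in five of the corrections lie from +16.1 kcal/mol to +19.7 kcal/mol; so a step of no known class is estimated by its electronic reaction energy plus 18.1 kcal/mol, with 2.0 kcal/mol as the margin. That margin comes from the classes counted, most of them cycloadditions, and does not hold for every class: many steps that join two molecules add only about 15 kcal/mol. For the 493 steps counted in this class alone the correction has a median of +17.5 kcal/mol and spans +16.6 kcal/mol to +18.5 kcal/mol in four cases of five; this step's own correction lies inside that range. With the class known, add 17.5 kcal/mol to a further step's electronic reaction energy to get the one in free energy, with a margin of 1.0 kcal/mol (how far that range reaches from its median); the two margins come from how far the corrections scatter; the error of the level itself is in neither. This step by the coarser rule: -15.4 kcal/mol, against -15.1 kcal/mol from the calculation, a gap of 0.3 kcal/mol, inside that rule's margin of 2.0 kcal/mol. By the class's median, -33.5 kcal/mol plus 17.5 kcal/mol, the estimate for this step is -16.0 kcal/mol: a gap of 0.9 kcal/mol to the computed -15.1 kcal/mol, inside the class's margin of 1.0 kcal/mol; here the coarser rule comes nearer.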